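In `COC(=O)[c:5]1[n:8][cH:10][cH:1][n:2][n:7]1` the methyl ester group sits on C5, and C5 stands between the ring nitrogens N7 and N8. C1 carries a hydrogen, with N2 on one side and C10 on the other. In `CS[C:4](C)=[CH2:11]` the carbon C4 carries a methyl group and a methylthio group, while C11 is the methylene end of the double bond.

Now the whole change can be read: `COC(=O)[c:5]1[n:8][cH:10][cH:1][n:2][n:7]1.CS[C:4](C)=[CH2:11]>>COC(=O)[C@@:5]12[N:8]=[CH:10][C@@H:1]([N:2]=[N:7]1)[CH2:11][C@@:4]2(C)SC`. C5-C4 forms and C1-C11 forms, so the ester-bearing carbon ends up bonded directly to the carbon with the methylthio group. C4-C11 drops to a single bond. N7-N2 rises to a double bond, and so does N8-C10. C5 and C1 become bridgeheads, joined by three bridges of two atoms each: N7 and N2, N8 and C10, C4 and C11.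

As drawn, from left to right, this step is a Diels-Alder reaction of an azine with an alkene.

That settles what the arrow connects and leaves the climb between its two sides. How high is the saddle point between these structures, and does one figure describe it? A barrier can be quoted in several kinds of energy, so each kind needs its own answer.

What follows is electronic energy at ωB97M-V/def2-TZVP on geometries from B3LYP-D3(BJ)/def2-SVP in the gas phase wherever nothing else is named, with each barrier counted from the separated molecules. The calculation gives this saddle point a 19.2 kcal/mol barrier in electronic energy above the separated molecules at ωB97M-V/def2-TZVP//B3LYP-D3(BJ)/def2-SVP in the gas phase.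

What becomes of that figure once the vibrations enter at their zero point? The saddle point then carries a 20.6 kcal/mol barrier in electronic energy with zero-point energy above the separated molecules at ωB97M-V/def2-TZVP//B3LYP-D3(BJ)/def2-SVP in the gas phase. Going from electronic energy to electronic energy with zero-point energy at B3LYP-D3(BJ)/def2-SVP in the gas phase raises the barrier, counted from the separated molecules, by 1.4 kcal/mol.

And with the thermal terms of enthalpy added? The computed value for this step is a 19.9 kcal/mol barrier in enthalpy above the separated molecules at ωB97M-V/def2-TZVP//B3LYP-D3(BJ)/def2-SVP in the gas phase. Going from electronic energy to enthalpy at B3LYP-D3(BJ)/def2-SVP in the gas phase moves the barrier, counted from the separated molecules, by 0.7 kcal/mol, which counts as about the same.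

The free energy of activation is the free energy of the saddle point minus that of the starting molecules, both taken at a stated temperature and standard state. For this pair the calculation arrives at a 35.5 kcal/mol barrier in free energy (harmonic, 1 atm) above the separated molecules at ωB97M-V/def2-TZVP//B3LYP-D3(BJ)/def2-SVP in the gas phase. Going from electronic energy to free energy (harmonic, 1 atm) at B3LYP-D3(BJ)/def2-SVP in the gas phase raises the barrier, counted from the separated molecules, by 16.3 kcal/mol.

How much hangs on the way the low modes are treated? A second treatment brings a 35.4 kcal/mol barrier in free energy (low modes after Grimme, 1 atm) above the separated molecules at ωB97M-V/def2-TZVP//B3LYP-D3(BJ)/def2-SVP in the gas phase.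

And how much hangs on the standard state? The change of reference yields a 33.6 kcal/mol barrier in free energy (harmonic, 1 M) above the separated molecules at ωB97M-V/def2-TZVP//B3LYP-D3(BJ)/def2-SVP in the gas phase. With both choices made, the saddle point has a 33.5 kcal/mol barrier in free energy (low modes after Grimme, 1 M) above the separated molecules at ωB97M-V/def2-TZVP//B3LYP-D3(BJ)/def2-SVP in the gas phase.

Where does the step lead?

The path ends with a reaction energy in electronic energy between the minima at the two ends of the path at ωB97M-V/def2-TZVP//B3LYP-D3(BJ)/def2-SVP in the gas phase that comes to -7.3 kcal/mol.

It also shows a reaction energy in electronic energy between the minima at the two ends of the path at B3LYP-D3(BJ)/def2-SVP in the gas phase that comes to -0.5 kcal/mol.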